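`FC(F)(F)c1ccc(/[CH:4]=[CH:2]/[CH2:8][SiH3:9])cc1`

One group is changed and nothing else: C4 carries a 4-(trifluoromethyl)phenyl group in `FC(F)(F)c1ccc(/C=C/C[SiH3])cc1` and a trimethylsiloxy group in `C[Si](C)(C)O/C=C/C[SiH3]`. The step as drawn is `FC(F)(F)c1ccc(/[CH:4]=[CH:2]/[CH2:8][SiH3:9])cc1>>FC(F)(F)c1ccc([C@@H:4]([CH:2]=[CH2:8])[SiH3:9])cc1` for the one and `C[Si](C)(C)O/[CH:4]=[CH:2]/[CH2:8][SiH3:9]>>C[Si](C)(C)O[C@H:4]([CH:2]=[CH2:8])[SiH3:9]` for the other. The silyl group moves along the chain: Si9-C4 forms, Si9-C8 breaks, C8-C2 rises to a double bond and C2-C4 drops to a single bond. The changed group sits on C4, an atom that gains a bond, while C8, which loses one, is joined to C4 through C2.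

Three things have to be known, and the drawing supplies none of them. What does the swap do to the barrier? What does it do to the bond forming at C4? And does anything reach Si9-C8, at the other end of the chain?

An energy needs its terms fixed: barriers are counted from the reactant at its lowest located minimum; unless something else is named they are given in electronic energy, in the gas phase, at ωB97M-V/def2-TZVP//B3LYP-D3(BJ)/def2-SVP. On the swap of group, from the 4-(trifluoromethyl)phenyl member to the trimethylsiloxy member the barrier in electronic energy above the reactant at its lowest located minimum at ωB97M-V/def2-TZVP//B3LYP-D3(BJ)/def2-SVP in the gas phase goes up by 6.9 kcal/mol, from 46.8 kcal/mol to 53.7 kcal/mol.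

A pair of barriers leaves the transition states unseen, and a sceptic wants to look at them one bond at a time. The group stands on C4. The bond to ask about now is Si9-C4. How long is it at each saddle point? Si9-C4 at the transition state of the 4-(trifluoromethyl)phenyl member, 2.35 Å, is longer than that bond at the transition state of the trimethylsiloxy member, 2.29 Å. Then Si9-C8, the bond that breaks: how long is that one? Si9-C8 at the transition state of the 4-(trifluoromethyl)phenyl member, 2.43 Å, is longer than that bond at the transition state of the trimethylsiloxy member, 2.36 Å.

How far has each bond come, then? The measure has to be named: by bond order is meant the Wiberg bond order in the IAO basis, at B3LYP-D3(BJ)/def2-SVP. Inside the 4-(trifluoromethyl)phenyl member, which of the two bonds has gone further? At the transition state of the 4-(trifluoromethyl)phenyl member, Si9-C8 is further along than Si9-C4. The trimethylsiloxy member faces the same question: at the transition state of the trimethylsiloxy member, Si9-C4 is less advanced than Si9-C8. Set the two members beside each other and ask about the shares of change: the two members are about the same in the share of its change in bond order that Si9-C4 has made and the share of its change in bond order that Si9-C8 has made, all at the transition state. And the place of the saddle point along the path? The transition state is central in both members.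

Two checks remain, and then one last question. Does the pair of barriers depend on the level chosen for the energies? The geometry's own level gives a second look: the barrier in electronic energy above the reactant at its lowest located minimum at B3LYP-D3(BJ)/def2-SVP in the gas phase for the 4-(trifluoromethyl)phenyl member, 47.5 kcal/mol, is lower than that for the trimethylsiloxy member, 55.5 kcal/mol. Where does each step end? The reaction energy in electronic energy between the separate, relaxed molecules of the two sides at ωB97M-V/def2-TZVP//B3LYP-D3(BJ)/def2-SVP in the gas phase for the trimethylsiloxy member, 7.3 kcal/mol, is higher than that for the 4-(trifluoromethyl)phenyl member, 4.5 kcal/mol. Does the barrier go along with the Si9-C8 distance at the transition state?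

In this pair the lower barrier in electronic energy above the reactant at its lowest located minimum at ωB97M-V/def2-TZVP//B3LYP-D3(BJ)/def2-SVP in the gas phase goes with the longer Si9-C8 distance at the transition state.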